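How far along its path does the saddle point of the step below lie, and where does that place it among the steps of its class? The step as drawn is `c1ccc([C@@H:1]2C[CH:2]=[CH:9][CH:4]=[CH:7]2)cc1>>c1ccc([C:1]2=[CH:7][CH:4]=[CH:9][CH2:2]C2)cc1`, and in the reactant a phenyl group stands on C1, which also bears H1. As drawn, from left to right, this step is a [1,5]-sigmatropic hydrogen shift.

The reactant, `[CH:9]1=[CH:2]C[C@@H:1](c2ccccc2)[CH:7]=[CH:4]1`, is a phenyl-substituted cyclohexadiene, a six-membered carbocycle with two double bonds in the ring, one between C2 and C9, the other between C4 and C7. C1 is a saturated ring carbon and a stereocentre: it carries the phenyl group, H1 and two ring neighbours, C7 and an unlabelled methylene group. C7 is a ring carbon of the diene and bears one hydrogen. C4 and C9, the two inner carbons of the diene, bear one hydrogen each. C2, the far end of the diene, also bears one hydrogen, and it is bonded to the same unlabelled methylene group. The phenyl group is the only substituent on the ring, and the ring holds carbon atoms alone.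

The five labelled ring carbons run in the order C1, C7, C4, C9, C2, and H1 moves from one end of that chain to the other. The H1-C2 bond forms and the H1-C1 bond breaks, one bond of each kind. C1-C7 rises to a double bond, and C4-C9 rises to a double bond. C7-C4 drops to a single bond, and C9-C2 drops to a single bond.

The product, `[CH:4]1=[CH:9][CH2:2]C[C:1](c2ccccc2)=[CH:7]1`, is again a six-membered carbocycle with two double bonds in the ring, now a diene that runs C1, C7, C4, C9. The phenyl group stands on C1, an end of this diene, and C1 bears no hydrogen. C2 has become a methylene group that holds the former H1 and the hydrogen it already had. The unlabelled methylene group still links C1 and C2, and it has no bond on the list of changes. The product has no stereocentre.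

Counted from the minimum at the reactant end of the path, the energies are electronic, at B3LYP-D3(BJ)/def2-SVP in the gas phase; how far a bond has come is measured by the share made of its change in Wiberg bond order from end to end of the path. This step's barrier is 38.6 kcal/mol and its reaction energy -5.5 kcal/mol. At the saddle point H1-C2 measures 1.55 Å (bond order 0.41) and H1-C1 measures 1.51 Å (bond order 0.44). 48%: so far, on the mean, the two forming and breaking bonds have come at the saddle point; over 508 steps of the class, computed alike, the median is 49%, and the middle eight tenths run from 47% to 51%: this step lies at the lower edge of that span, within a point of its end. Of these steps the half with a reaction energy of -3.4 kcal/mol or under has its saddle points at a median of 49%, the other half at 50%: within a point of each other: in this class the two halves do not part; this step is of the half with the lower reaction energies. Three classes computed alike, in the order of their median reaction energies, each with that median and with the median of how far the bonds have come at its saddle points: 158 steps of the kind a 1,3-dipolar cycloaddition of an azimine to an alkyne: -51.5 kcal/mol, 30%; 53 steps of the kind a [2+2] cycloaddition of a ketene with an alkene to a cyclobutanone: -28.4 kcal/mol, 41%; this step's own class, 508 steps: -3.4 kcal/mol, 49%. Within 2 points of the median of this step's class: there lie eight of ten or more of its steps, and so much a next step of the class has to allow for.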